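Note to self, one step, structures first: `C=CC[N+:7](=[CH2:3])[O-:1].O=[N+]([O-])[CH:4]=[CH2:6]>>C=CC[N:7]1[CH2:3][C@@H:4]([N+](=O)[O-])[CH2:6][O:1]1`.

As drawn, from left to right, this step is a 1,3-dipolar cycloaddition of a nitrone to an alkene.

On the left, the nitrone has an allyl group on N7, and N7 carries the formal plus charge. O1 carries the formal minus charge, and C3 is a methylene end, double-bonded to N7. In the alkene partner, C4 bears the nitro group and one hydrogen, while C6 is a methylene end, double-bonded to C4. The nitro group therefore sits directly on one reacting carbon of the alkene, and the other reacting carbon has no substituent.

On the right stands a single molecule, with a five-membered ring of one nitrogen, one oxygen and three carbons. Two bonds form and none breaks. The new C3-C4 bond ties the methylene end of the nitrone to the nitro-bearing carbon. The new O1-C6 bond ties the nitrone oxygen to the methylene end of the alkene. C3-N7 drops to a single bond, and C4-C6 drops to a single bond. Reading round the ring from O1 gives C6, then C4 with its nitro group, then C3, then N7. The formal charges on N7 and O1 are gone in the product. C4 is a stereocentre there, drawn as one configuration.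

In this class two molecules become one; both reaction energies are differences between the separate, relaxed molecules of the two sides, product side less reactant side; geometries, harmonic frequencies and energies are all computed at B3LYP-D3(BJ)/def2-SVP in the gas phase. For this step the calculation gives a reaction energy of -32.1 kcal/mol in electronic energy and of -27.6 kcal/mol with zero-point energy: its correction is +4.5 kcal/mol. Zero-point energy is what vibrations hold even at absolute zero; where two molecules join, part of their translation and rotation turns into new vibrations, which add to the product side's zero-point energy. Leaving the class aside and counting all 22,029 computed steps in which two molecules become one, none larger than 28 non-hydrogen atoms, the correction has a median of +4.5 kcal/mol, and four in five lie between +3.4 kcal/mol and +5.6 kcal/mol; for a step whose class is not counted, that gives: electronic reaction energy plus 4.5 kcal/mol, margin 1.1 kcal/mol. That margin comes from the classes counted, most of them cycloadditions, and holds less often outside them. Narrowed to this class (494 counted steps) the median correction is +4.2 kcal/mol and four in five fall between +3.6 kcal/mol and +4.7 kcal/mol; this step's own correction lies inside that range. On a further step of the class the estimate of the reaction energy with zero-point energy is its electronic reaction energy plus 4.2 kcal/mol, give or take 0.6 kcal/mol, as far as that range reaches from the median; a margin here is on the correction alone, not on the reaction energy's own accuracy. For this step the coarser estimate, -27.6 kcal/mol, meets the computed value to the tenth. The class's rule yields -32.1 kcal/mol plus 4.2 kcal/mol, that is -27.9 kcal/mol, and leaves 0.3 kcal/mol to the computed -27.6 kcal/mol: inside the class's margin of 0.6 kcal/mol; of the two the rule by the count of molecules lands nearer.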